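Which groups sit at the reacting atoms? The drawing has them: `N#Cc1cccc([C:5]#[N+:9][O-:7])c1.C[C:4](F)=[CH2:8]>>C[C@:4]1(F)[O:7][N:9]=[C:5](c2cccc(C#N)c2)[CH2:8]1`. As drawn, from left to right, this step is a 1,3-dipolar cycloaddition of a nitrile oxide to an alkene.

What is the aromatic molecule? It is a benzene ring with two substituents in a meta relation, a cyano group and the nitrile oxide group. C5 is the carbon of the nitrile oxide group, and it is bonded directly to the benzene ring. C5 is triply bonded to N9, which bears a formal positive charge. N9 is bonded to O7, which bears a formal negative charge.

What is its partner? It is an alkene of three carbons. C4 carries a fluorine and a methyl group and is double-bonded to C8, a methylene end with two hydrogens.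

Which bonds are new on the product side? C5-C8 forms, and O7-C4 forms. A five-membered ring closes, made up of C5, N9, O7, C4 and C8.

Which bonds of the left side are gone? The drawing shows none broken outright. C8-C4 drops to a single bond, and C5-N9, a triple bond on the left, is a double bond in the ring. The formal charges on N9 and O7 have no counterpart on the right.

What does the single product carry at these atoms? It is `C[C@@:4]1(F)[CH2:8][C:5](c2cccc(C#N)c2)=[N:9][O:7]1`. C4 is bonded to fluorine, the methyl group, O7 and C8, and the drawing gives this centre one definite configuration. C8 is a ring methylene between C4 and C5.

A reaction energy is the difference between the separate, relaxed molecules of the two sides; the comparison is of electronic energies in the gas phase; both levels are run on one set of geometries, from B3LYP-D3(BJ)/def2-SVP. This step's reaction energy is -55.1 kcal/mol at M06-2X/def2-TZVP and -59.2 kcal/mol at ωB97M-V/def2-TZVP; the shift is -4.1 kcal/mol. In this class, with 1,539 steps counted, the median shift is -4.3 kcal/mol, with eight of ten between -5.1 kcal/mol and -3.3 kcal/mol; this step, one of those counted, lies inside that span. On a further step of the class, take 4.3 kcal/mol off its reaction energy at M06-2X/def2-TZVP to estimate the one at ωB97M-V/def2-TZVP, give or take 1.0 kcal/mol (how far that span reaches from its median); the margin tells how well the one level can stand in for the other in this class, not how accurate either is. This step by the rule: -55.1 kcal/mol less 4.3 kcal/mol comes to -59.4 kcal/mol, against -59.2 kcal/mol at ωB97M-V/def2-TZVP, 0.2 kcal/mol away, inside the margin.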